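Let us start at the whiteboard with the bonds that change, read straight off the drawing: `N[C:5](=O)[C:2](O)(CC[CH:6]=[CH2:1])[OH:9]>>N[C:5](=O)[CH:6](CC[C:2](O)=[O:9])[CH3:1]`. On the left we have a primary amide whose carbonyl carbon hangs on a carbon bearing two hydroxyl groups, and a chain of two methylene groups runs from there to a terminal alkene. On the right we have a carboxylic acid and a methyl-branched amide. C1-H9 forms, C6-C5 forms, O9-H9 breaks and C2-C5 breaks.

In the order reactant end of the path, transition state, product end, the bonds that change have these Wiberg orders (IAO basis, at B3LYP-D3(BJ)/def2-SVP): C1-H9 0.00, 0.51, 0.96; C6-C5 0.00, 0.30, 0.95; O9-H9 0.85, 0.35, 0.00; C2-C5 0.89, 0.49, 0.00; C2-O9 0.95, 1.30, 1.78; C6-C1 1.97, 1.34, 1.01.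

O9-H9 is the bond of one of the two hydroxyl groups to its hydrogen, and C6-C5 joins the inner alkene carbon to the amide carbonyl carbon; among the bonds that form or break the one furthest along at the transition state is O9-H9, which breaks, at 59% of its change in bond order; the one least far along is C6-C5, which forms, at 31%.

Over the bonds that form or break (C1-H9, C6-C5, O9-H9 and C2-C5), and not over those that only change their order, the synchronicity at the transition state comes to 0.87; at 1 all of them would have gone through the same share of their change in bond order.

In e, and once more in the order reactant end of the path, transition state, product end, the named atoms bear these IAO charges, at B3LYP-D3(BJ)/def2-SVP: H9 0.35, 0.25, 0.14; O9 -0.54, -0.49, -0.46; C2 0.37, 0.43, 0.51; C5 0.41, 0.31, 0.44; C6 -0.12, -0.02, -0.14; C1 -0.30, -0.43, -0.38.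

C1 is the methylene end of the alkene, the carbon that takes up H9 and ends as the methyl group next to C6, and the largest shift toward negative charge among the named atoms on the way to the transition state is C1's: 0.13 e.

Signs left aside, there is less charge on the named atoms at the transition state than at the reactant end of the path or at the product end.

The Wiberg orders of an atom's own changing bonds, summed at the reactant end of the path, then at the transition state, then at the product end: C1 (C1-H9 and C6-C1): 1.97, 1.85, 1.97, with its lowest value at the transition state.

The reacting atoms H9, O9, C2, C5, C6 and C1 close a ring of six atoms at the transition state, and for the passage through it the calculation gives a 69.1 kcal/mol barrier in electronic energy above the minimum at the reactant end of the path at ωB97M-V/def2-TZVP//B3LYP-D3(BJ)/def2-SVP in the gas phase.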